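`CS[C:9]([O:1][C@@H:4](CC1OCCO1)[CH2:6]C)=[S:7]`

The ring in which the bonds change holds six atoms at the saddle point, H6, C6, C4, O1, C9 and S7, and all of them can be picked out in the step as drawn: `CS[C:9]([O:1][C@@H:4](CC1OCCO1)[CH2:6]C)=[S:7]>>C/[CH:6]=[CH:4]/CC1OCCO1.CS[C:9](=[O:1])[SH:7]`. Which bonds must change? S7, the sulfur doubly bonded to C9 on the left, picks up H6: H6-S7 forms and H6-C6 breaks. C4-O1 breaks as well, C6-C4 rises to a double bond, O1-C9 rises to a double bond and C9-S7 drops to a single bond. The step drawn here, read from left to right, is a Chugaev elimination.

The saddle point and the minima on both sides were optimised at B3LYP-D3(BJ)/def2-SVP, and every other level named here is a single point on those structures. What, then, is one barrier worth? How far does the number differ when the structures stay and only the level changes? And what does the reaction energy come to at each level? The level is B3LYP-D3(BJ)/def2-SVP in the gas phase, the energies are given in electronic energy and a barrier is counted from the reactant at its lowest located minimum, unless something else is named.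

Take the shifts first, one level at a time. What does B3LYP/6-31G(d) do to the barrier? Set against B3LYP-D3(BJ)/def2-SVP, B3LYP/6-31G(d)//B3LYP-D3(BJ)/def2-SVP lowers the barrier, counted from the reactant at its lowest located minimum, by 1.1 kcal/mol; both barriers are in electronic energy in the gas phase. What of M06-2X/6-31G(d) and M06-2X/def2-TZVP, which differ in basis set alone? For the first of the two, set against B3LYP-D3(BJ)/def2-SVP, M06-2X/6-31G(d)//B3LYP-D3(BJ)/def2-SVP raises the barrier, counted from the reactant at its lowest located minimum, by 9.3 kcal/mol; both barriers are in electronic energy in the gas phase. For the second, set against B3LYP-D3(BJ)/def2-SVP, M06-2X/def2-TZVP//B3LYP-D3(BJ)/def2-SVP raises the barrier, counted from the reactant at its lowest located minimum, by 6.8 kcal/mol; both barriers are in electronic energy in the gas phase. The next question concerns PBE0-D3(BJ)/def2-TZVP. Set against B3LYP-D3(BJ)/def2-SVP, PBE0-D3(BJ)/def2-TZVP//B3LYP-D3(BJ)/def2-SVP moves the barrier, counted from the reactant at its lowest located minimum, by 0.1 kcal/mol: the two values count as about the same; both barriers are in electronic energy in the gas phase. And what of ωB97X-D/def2-SVP? Set against B3LYP-D3(BJ)/def2-SVP, ωB97X-D/def2-SVP//B3LYP-D3(BJ)/def2-SVP raises the barrier, counted from the reactant at its lowest located minimum, by 5.7 kcal/mol; both barriers are in electronic energy in the gas phase.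

What heights stand behind those shifts? Keeping the structures of the saddle point and of the minima on both sides as B3LYP-D3(BJ)/def2-SVP gave them, the barrier in electronic energy above the reactant at its lowest located minimum in the gas phase is 36.7 kcal/mol at B3LYP-D3(BJ)/def2-SVP, 35.6 kcal/mol at B3LYP/6-31G(d), 46.0 kcal/mol at M06-2X/6-31G(d), 43.5 kcal/mol at M06-2X/def2-TZVP, 36.8 kcal/mol at PBE0-D3(BJ)/def2-TZVP and 42.4 kcal/mol at ωB97X-D/def2-SVP.

The barrier is one question; the energy between the two sides is another. What separates `CC[C@H](CC1OCCO1)OC(=S)SC` from `C/C=C/CC1OCCO1` and `CSC(=O)S`? For these molecules the calculation gives a reaction energy that comes to 16.6 kcal/mol between the separate, relaxed molecules of the two sides, in electronic energy at B3LYP-D3(BJ)/def2-SVP in the gas phase. Next comes a reaction energy that comes to 10.2 kcal/mol between the separate, relaxed molecules of the two sides, in electronic energy at B3LYP/6-31G(d)//B3LYP-D3(BJ)/def2-SVP in the gas phase. The two levels that differ in basis set alone bring a reaction energy that comes to 22.3 kcal/mol between the separate, relaxed molecules of the two sides, in electronic energy at M06-2X/6-31G(d)//B3LYP-D3(BJ)/def2-SVP in the gas phase, and then a reaction energy that comes to 13.9 kcal/mol between the separate, relaxed molecules of the two sides, in electronic energy at M06-2X/def2-TZVP//B3LYP-D3(BJ)/def2-SVP in the gas phase. The account goes on with a reaction energy that comes to 13.8 kcal/mol between the separate, relaxed molecules of the two sides, in electronic energy at PBE0-D3(BJ)/def2-TZVP//B3LYP-D3(BJ)/def2-SVP in the gas phase. It closes with a reaction energy that comes to 17.6 kcal/mol between the separate, relaxed molecules of the two sides, in electronic energy at ωB97X-D/def2-SVP//B3LYP-D3(BJ)/def2-SVP in the gas phase.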